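Bonds to track in `CC1(C(F)F)C[C:1](=[O+:2][O-:6])C1>>CC1(C(F)F)C[C:1]2(C1)[O:2][O:6]2`: C1-O6 forms, and C1-O2 drops to a single bond. Nothing has to break outright, and the oxygen-oxygen bond is there on both sides. The step drawn here, read from left to right, is a closure of a carbonyl oxide to a dioxirane. On the left, C1 is doubly bonded to O2, O2 carries the formal plus and O6 the formal minus. The carbocycle is a four-membered ring, and the product `CC1(C(F)F)C[C:1]2(C1)[O:2][O:6]2` gains a three-membered ring of one carbon and two oxygens. Two methylene groups sit next to C1. The ring carbon opposite C1 bears a methyl group and a difluoromethyl group.

Open points for the saddle point: how far apart are C1 and O6 there, and how much double-bond character is left in C1-O2? The optimised structure has C1-O6 measuring 1.97 Å at the transition state, against C1-O6 measuring 1.38 Å at the product end of the path. Before reading any bonding numbers, note the convention: the charges are IAO charges and the bond orders are of Wiberg's kind, in the IAO basis, at B3LYP-D3(BJ)/def2-SVP. The transition state carries a bond order of 0.37 for C1-O6 at the transition state and a bond order of 1.38 for C1-O2. C1-O6 stands at 11% of its change in bond order, and the saddle point is early. Is there any intermediate stage to look for? Along the path the bonds change in one stage.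

What happens to the charges on the two atoms being joined? The reactant has C1 with a charge of 0.30 e at the reactant end of the path and O6 with a charge of -0.45 e. The saddle point has C1 with a charge of 0.43 e at the transition state and O6 with a charge of -0.42 e.

Now the energy: how high is the climb, and how much does the answer depend on the functional? The level is B3LYP-D3(BJ)/def2-TZVP//B3LYP-D3(BJ)/def2-SVP in the gas phase, the energies are given in electronic energy and a barrier is counted from the minimum at the reactant end of the path, unless something else is named. Keeping the structures of the saddle point and of the minima on both sides as B3LYP-D3(BJ)/def2-SVP gave them, the barrier in electronic energy above the minimum at the reactant end of the path in the gas phase is 19.8 kcal/mol at B3LYP-D3(BJ)/def2-SVP, 19.5 kcal/mol at M06-2X/6-31G(d), 16.9 kcal/mol at ωB97M-V/def2-TZVP, 19.3 kcal/mol at ωB97X-D/def2-TZVP and 18.9 kcal/mol at B3LYP-D3(BJ)/def2-TZVP. Does a continuum around the molecule move that height? The barrier, counted from the reactant at its lowest located minimum, moves by 0.5 kcal/mol on the way from the gas phase into the SMD (solvation model based on density) continuum model of acetonitrile, at B3LYP-D3(BJ)/def2-SVP, in electronic energy: the two values count as about the same. Last question: where does the step end? The step ends with a reaction energy that comes to -20.0 kcal/mol between the minima at the two ends of the path, in electronic energy at B3LYP-D3(BJ)/def2-TZVP//B3LYP-D3(BJ)/def2-SVP in the gas phase.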